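`C[Se:9]Cc1ccccc1.C[C:4](=[O:1])[O:8][OH:3]`

At the reacting atoms stand a selenium, Se9, carrying a methyl group and a benzyl group, and a peroxide link, O3-O8, whose O8 end is bonded to the carbonyl carbon C4 and whose O3 end carries H3. The step as drawn, with its reacting atoms labelled: `C[Se:9]Cc1ccccc1.C[C:4](=[O:1])[O:8][OH:3]>>C[Se@:9](Cc1ccccc1)=[O:3].C[C:4]([OH:1])=[O:8]`. As drawn, from left to right, this step is an oxidation of a selenide to the selenoxide by a peracid.

On the left stand benzyl methyl selenide and peracetic acid. On the right stand the selenoxide and acetic acid. Two bonds are new on the product side: Se9-O3, which joins the selenium to the outer peroxide oxygen, and H3-O1, which makes O1 the hydroxyl oxygen of the acid. Two bonds are gone: the peroxide link O3-O8 and the O3-H3 bond. At the carboxyl carbon, C4-O1 drops to a single bond and O8-C4 rises to a double bond. O8, the inner peroxide oxygen of the peracid, is the carbonyl oxygen of acetic acid. The selenoxide is drawn with a defined configuration at Se9, one of two mirror forms, and the selenide is drawn with none.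

Geometries, harmonic frequencies and energies are all computed at B3LYP-D3(BJ)/def2-SVP in the gas phase; both reaction energies are differences between the separate, relaxed molecules of the two sides, product side less reactant side; the class is one in which two molecules become two others. The electronic reaction energy of this step, -26.4 kcal/mol, becomes -26.7 kcal/mol with zero-point energy: the correction amounts to -0.3 kcal/mol. The correction is a change in zero-point energy, the energy that every vibration keeps even at absolute zero: the product side's less the reactant side's. Over all 2,071 computed steps in which two molecules become two others, whatever their class, none larger than 23 non-hydrogen atoms, the correction has a median of +1.2 kcal/mol, and four in five lie between -0.2 kcal/mol and +1.8 kcal/mol; a step of an unknown class can go by this: add 1.2 kcal/mol to its electronic reaction energy, give or take 1.4 kcal/mol. A step run backwards has the opposite correction, though, so that estimate holds only for steps like those counted. In this class by itself 36 steps are counted: a median correction of -0.3 kcal/mol, with four in five from -0.5 kcal/mol to -0.1 kcal/mol; this step's own correction lies inside that range. The class's rule gives a further step's reaction energy with zero-point energy as its electronic reaction energy less 0.3 kcal/mol, give or take 0.2 kcal/mol (how far that range reaches from its median); what the margin covers is the correction's spread, not the error of a reaction energy. The coarser rule, worked on this step, gives -25.2 kcal/mol where the calculation has -26.7 kcal/mol: 1.5 kcal/mol apart, outside the coarser rule's margin of 1.4 kcal/mol. The class's rule on this step: -26.4 kcal/mol less 0.3 kcal/mol gives -26.7 kcal/mol, which is the computed value to the tenth; of the two the class's rule lands nearer.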